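Start where nothing has yet happened, and take stock of what is on the page. One partner is `CC(=O)[C:9]#[N+:7][N-:8]C`, a chain in which the acetyl-bearing carbon C9 is drawn with a triple bond to the positively charged N7, and N7 is joined to the negatively charged N8, which carries a methyl group. The other partner is `N#C[C:4]#[C:3]C#N`, an alkyne whose two central carbons, C4 and C3, each carry a cyano group. The product is `CC(=O)[c:9]1[n:7][n:8](C)[c:3](C#N)[c:4]1C#N`, a five-membered ring made of three carbons and two nitrogens.

What has to happen to get from the one drawing to the other? C9-C4 forms and N8-C3 forms, and with these two new bonds the ring is closed. Inside the partners, the triple bonds drawn at C9-N7 and at C4-C3 become ring bonds in the product.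

The drawings leave several things open, and a sceptic lists them plainly. Where on the path does the top of the barrier lie? How long are the two new bonds at that place, and how much bonding do they carry? How high is the climb? Do the two bonds change as a pair or in sequence?

Any answer about bonding needs a definition: charges are IAO charges and bond orders are Wiberg bond orders in the IAO basis. Any answer about height needs a convention: what follows is electronic energy at B3LYP-D3(BJ)/def2-SVP in the gas phase wherever nothing else is named, with each barrier counted from the complex of the two partners.

Now walk along the path from the reactant end, and stop at the saddle point. Where is it? In the calculation, the transition state comes at 27% of the stretch of the path in which the bonds change. The things to inspect there are the two gaps between the partners and the energy: at 27% of the stretch of the path in which the bonds change the electronic energy at B3LYP-D3(BJ)/def2-SVP in the gas phase is 6.8 kcal/mol above the complex of the two partners, with C9-C4 at 2.37 Å (bond order 0.21), N8-C3 at 2.30 Å (0.21).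

How high is the climb, then? The path's own value is a barrier of 6.8 kcal/mol in electronic energy above the complex of the two partners at B3LYP-D3(BJ)/def2-SVP in the gas phase. A sceptic asks whether one method alone carries this number, and a second energy evaluation on the same geometry yields a barrier of 7.1 kcal/mol in electronic energy above the complex of the two partners at ωB97M-V/def2-TZVP//B3LYP-D3(BJ)/def2-SVP in the gas phase.

The next matter is the sequence of the two closures, which a single stop along the way cannot settle alone. Followed over its whole length, along the path C9-C4 and N8-C3 change together.

What remains is the product end. The quantities to check there are the same as at the saddle point: the two ring-closing distances, the bonding they carry, and where the energy stands relative to the starting complex. Close to the end of the walk, at 97% of the stretch of the path in which the bonds change the electronic energy at B3LYP-D3(BJ)/def2-SVP in the gas phase is 71.0 kcal/mol below the complex of the two partners, with C9-C4 at 1.52 Å (bond order 1.18), N8-C3 at 1.46 Å (1.15).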